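Exam question: in `O=c1o[cH:7][cH:6][cH:9][cH:3]1.FC(F)(F)c1cccc([CH:4]=[CH2:2])c1>>O=C1O[C@@H:7]2[CH:6]=[CH:9][C@H:3]1[C@@H:4](c1cccc(C(F)(F)F)c1)[CH2:2]2`, which bonds change, in what sequence, and how high is the barrier on the way?

The answer starts from the drawn structures. `O=c1[cH:3][cH:9][cH:6][cH:7]o1` is a six-membered ring. In it, C3 sits next to the carbonyl carbon of the ester group, and C7 is bonded to the ring oxygen. C9 and C6 lie between them, so C3, C9, C6 and C7 form an unbroken chain of four carbons. In `[CH2:2]=[CH:4]c1cccc(C(F)(F)F)c1`, C4 carries the aryl ring with its trifluoromethyl group, and C2 is the methylene end of the alkene. Two bonds form, C3-C4 and C7-C2, and the product is a bridged bicyclic lactone. C9-C6 rises to a double bond, while C3-C9, C6-C7 and C4-C2 each drop to a single bond. As drawn, from left to right, this step is a Diels-Alder reaction of a 2-pyrone with an alkene.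

From the structures alone, the forecaster reasoned that the two new bonds would differ in progress. It reasoned that the bond between the most polarizable ends should be the more advanced one. The forecaster concluded that this would be C7-C2, the bond from the oxygen-bearing ring end to the terminal methylene. It expected C3-C4 to lag behind. The forecaster thought that the ring would have to sacrifice some delocalization, which would raise the barrier. It assumed that the transition state would be central. The path should run in a single stage, with no hidden intermediate.

Now the path itself, from the reactant end to the product end. Unless something else is named, an energy here is an electronic energy at B3LYP-D3(BJ)/def2-SVP in the gas phase, and a barrier is counted from the complex of the two partners. Bond orders are Wiberg bond orders in the IAO basis.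

Where does the transition state lie? The transition state lies at 43% of the stretch of the path in which the bonds change, and at the transition state, C3-C4 is less advanced than C7-C2. The blind forecast that the transition state would be central does not hold: judged by how far the bond changes have come, the transition state is early.

How high is the climb? It comes out as a barrier in electronic energy above the complex of the two partners at ωB97M-V/def2-TZVP//B3LYP-D3(BJ)/def2-SVP in the gas phase that comes to 26.2 kcal/mol. Beside it stands a barrier in electronic energy above the complex of the two partners at B3LYP-D3(BJ)/def2-SVP in the gas phase that comes to 23.9 kcal/mol. The blind forecast of 24.0 kcal/mol for the barrier in electronic energy above the complex of the two partners at B3LYP-D3(BJ)/def2-SVP in the gas phase was 0.1 kcal/mol too high, which counts as a hit.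

Do the two new bonds form together or one after the other? The blind forecast that C7-C2 would change before C3-C4 along the path holds: along the path C7-C2 changes before C3-C4. C7-C2 reaches half of its change at 42% of the stretch of the path in which the bonds change, and C3-C4 reaches half of its change at 61% of that stretch. The blind forecast that the path would run in one stage holds: the path has a single stage.

For the bonds C3-C4 and C7-C2, at 50% of the stretch of the path in which the bonds change the electronic energy at B3LYP-D3(BJ)/def2-SVP in the gas phase is 22.9 kcal/mol above the complex of the two partners, with C3-C4 at 2.43 Å (bond order 0.34), C7-C2 at 1.88 Å (0.64). Then, for the same pair of bonds, at 97% of that stretch the energy is -4.2 kcal/mol, with C3-C4 at 1.79 Å (bond order 0.83), C7-C2 at 1.55 Å (0.96).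

At 97% of that stretch the path is not yet at its end: the energy there lies 8.6 kcal/mol above the minimum at the product end of the path. The calculation gives a reaction energy of -12.8 kcal/mol in electronic energy between the minima at the two ends of the path at B3LYP-D3(BJ)/def2-SVP in the gas phase. This step's reaction energy is better taken from ωB97M-V/def2-TZVP, which on the same geometries gives -20.7 kcal/mol.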